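`Cl[Si:9]Cl.C[SiH:6](C)c1cccc(Cl)c1`

You have two bonds to make here, Si9-Si6 and Si9-H6, and one to break, Si6-H6, and all of it stands in the reaction as drawn: `Cl[Si:9]Cl.C[SiH:6](C)c1cccc(Cl)c1>>C[Si:6](C)(c1cccc(Cl)c1)[SiH:9](Cl)Cl`. As drawn, from left to right, this step is an insertion of a silylene into the Si-H bond of a hydrosilane.

Read the left side atom by atom. Si9 carries two chlorines and nothing else. Si6 carries two methyl groups, a benzene ring with one chlorine on it, and H6. Now read the right side. Si9 carries its two chlorines, Si6 and the former H6. Si6 keeps its two methyl groups and the ring, and its fourth bond now goes to Si9. So H6 changes silicon, and a silicon-silicon bond appears.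

How many bonds does each silicon hold? Si9 has two on the left and four on the right, and Si6 has four on each side. What stays put? The chlorines, the methyl groups and the ring keep the bonds they have. All three changes meet at the same three atoms, Si9, Si6 and H6, so those are the atoms you follow from here on.

Two conventions for what comes next. Unless something else is named, barriers are counted from the complex of the two partners and given in electronic energy, in the gas phase, at B3LYP-D3(BJ)/def2-SVP. Bond orders are Wiberg bond orders in the IAO basis and charges are IAO charges.

Now the path itself. The path runs in one stage.

Where does the transition state lie? The transition state is reached at 65% of the stretch of the path in which the bonds change. Judged by how far the bond changes have come, the transition state is late. For Si9-Si6, Si9-H6 and Si6-H6 at the saddle point, the calculation finds that the point at 65% of the stretch of the path in which the bonds change has an electronic energy at B3LYP-D3(BJ)/def2-SVP in the gas phase of 24.5 kcal/mol above the complex of the two partners, with 2.42 Å for Si9-Si6 (bond order 0.59), 1.65 Å for Si9-H6 (0.64), 1.81 Å for Si6-H6 (0.28).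

How high is the climb, then? In the calculation the step has a barrier of 24.5 kcal/mol above the complex of the two partners, in electronic energy at B3LYP-D3(BJ)/def2-SVP in the gas phase. Set beside it stands a barrier of 19.2 kcal/mol above the complex of the two partners, in electronic energy at ωB97M-V/def2-TZVP//B3LYP-D3(BJ)/def2-SVP in the gas phase.

Then take Si9-Si6, Si9-H6 and Si6-H6 again, on the other side of the saddle point: the point at 97% of the stretch of the path in which the bonds change has an electronic energy at B3LYP-D3(BJ)/def2-SVP in the gas phase of 11.6 kcal/mol above the complex of the two partners, with 2.36 Å for Si9-Si6 (bond order 0.82), 1.53 Å for Si9-H6 (0.87), 2.38 Å for Si6-H6 (0.04).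

The path goes on beyond the point at 97% of that stretch: the energy there is still 37.6 kcal/mol above the minimum at the product end of the path. For the whole step the calculation gives a -26.0 kcal/mol reaction energy between the minima at the two ends of the path, in electronic energy at B3LYP-D3(BJ)/def2-SVP in the gas phase.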